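A: In `CO[C:8](=[CH2:2])[N-:6][N+:4]#[C:7]C>>CO[C:8]1=[N:6][N:4]=[C:7](C)[CH2:2]1` the methyl group sits on C7, the methoxy group sits on C8, and C2 is a methylene end with two hydrogens.

B: Read me the chain that links those carbons on the left.

A: C2 is double-bonded to C8, C8 is single-bonded to N6, N6 is single-bonded to N4, and N4 is triple-bonded to C7. N6 carries the formal negative charge and N4 the formal positive charge.

B: Now the right-hand side, please.

A: C7 is joined to C2, so a ring closes. The drawn product holds a five-membered ring. The methoxy group is still on C8 and the methyl group still on C7, C2 sits between those two carbons, and N6 and N4 are the two ring nitrogens. C8-C2 drops to a single bond and N6-C8 rises to a double bond. C7-N4 is drawn triple on the left and double on the right, while N6-N4 is drawn single on both sides. The formal charges are gone on the right.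

B: One bond forms, then: C7-C2.

A: As drawn, from left to right, this step is a 1,5-electrocyclisation of an N-vinyl nitrile imine.

B: I want numbers for that closure. Name the conventions.

A: What follows is electronic energy at B3LYP-D3(BJ)/def2-SVP in the gas phase wherever nothing else is named, with each barrier counted from the minimum at the reactant end of the path. By bond order is meant the Wiberg bond order in the IAO basis, by charge the IAO charge.

B: Where does the transition state lie?

A: The transition state comes at 26% of the stretch of the path in which the bonds change. The bond to watch there is C7-C2. 26% into the stretch of the path in which the bonds change, the electronic energy at B3LYP-D3(BJ)/def2-SVP in the gas phase stands at 14.0 kcal/mol above the minimum at the reactant end of the path; C7-C2 is 2.49 Å long (bond order 0.30).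

B: How high is the barrier for the closure?

A: The calculation arrives at a barrier of 14.0 kcal/mol in electronic energy above the minimum at the reactant end of the path at B3LYP-D3(BJ)/def2-SVP in the gas phase. Beside it stands a barrier of 11.7 kcal/mol in electronic energy above the minimum at the reactant end of the path at ωB97M-V/def2-TZVP//B3LYP-D3(BJ)/def2-SVP in the gas phase. The path runs in one stage.

B: How far has the bond change come at that transition state?

A: Judged by how far the bond change has come at the transition state, 24% (under 40% early, over 60% late), the transition state is early; the per cent of the stretch says where it lies on the way, which is another measure.

B: At what point of the stretch does C7-C2 reach the midpoint of its change?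

A: C7-C2 reaches half of its change at 46% of the stretch of the path in which the bonds change.

B: How long is C7-C2 toward the close of that stretch?

A: 96% into the stretch of the path in which the bonds change, the electronic energy at B3LYP-D3(BJ)/def2-SVP in the gas phase stands at 28.6 kcal/mol below the minimum at the reactant end of the path; C7-C2 is 1.69 Å long (bond order 0.94). The point at 96% of that stretch is not the path's end: its energy stands 16.4 kcal/mol above the minimum at the product end of the path. The calculation gives a reaction energy of -45.0 kcal/mol in electronic energy between the minima at the two ends of the path at B3LYP-D3(BJ)/def2-SVP in the gas phase. This step's reaction energy is better taken from ωB97M-V/def2-TZVP, which on the same geometries gives -55.8 kcal/mol.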